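What are the height of the barrier and the look of the transition state for the step `C[C:6](C)=[N+:5](C1OCCO1)[BH3-:8]>>C[CH:6](C)[N:5](C1OCCO1)[BH2:8]`?

The forecaster thought that H8 would leave an anionic boron and land on a cationic carbon, and that the step should be strongly downhill. It pictured the electron pair of the double bond between C6 and N5 collapsing onto N5, which would neutralise the charge separation. The forecaster reasoned that the oxygens of the ring on N5 would pull some density and help the transfer. It expected the two methyl groups on C6 to nudge the barrier up a little. The forecaster pictured a tight ring of B8, N5, C6 and H8 at the transition state. Such a ring should force the migrating hydrogen to sit at awkward angles and keep both partial bonds long. The forecaster argued that this ring would make the transfer harder than a flexible one. It judged that the large driving force and the tight ring should together set the height of the barrier. It expected an early transition state. B8-H8 should be stretched only moderately from its normal length, and H8-C6 should be still considerably longer than a finished bond. The forecaster guessed one length for each of these two bonds.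

The step drawn here, read from left to right, is a hydride shift from boron to carbon in the Lewis adduct of a borane and an imine.

The step starts from the Lewis adduct of the borane and the imine, and the B-N bond stays; this calculation treats that adduct alone, in the gas phase.

The drawn structures come first. In the reactant, B8 holds three hydrogens, one of them H8, and is bonded to N5. N5 carries the positive formal charge and B8 the negative one. C6 bears two methyl groups and is doubly bonded to N5. In the product, C6 carries the former H8 beside its two methyl groups, B8 holds two hydrogens, and neither B8 nor N5 carries a formal charge. H8-C6 forms, B8-H8 breaks, and C6-N5 drops to a single bond.

In the calculation, the path runs in one stage. The saddle point on that path has a single imaginary frequency of 268i cm-1, and of the stretching of the two forming and breaking bonds in the imaginary mode, H8-C6 makes up 99%.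

The two bonds that carry H8 are the next question. The breaking bond starts from a B8-H8 distance of 1.23 Å at the reactant end of the path. The optimised saddle point then has a B8-H8 distance of 1.26 Å at the transition state. The forecast of 1.37 Å for B8-H8 was 0.11 Å too long.

The finished bond on carbon has an H8-C6 distance of 1.10 Å at the product end of the path. The saddle point itself has an H8-C6 distance of 1.97 Å at the transition state. The forecast of 1.48 Å for H8-C6 was 0.49 Å too short.

For the look of the transition state, the electron sharing between the atoms comes into play, and the bond orders are of Wiberg's kind, in the IAO basis and the charges are IAO charges, at B3LYP-D3(BJ)/def2-SVP. The saddle point has H8-C6 with a bond order of 0.09 at the transition state and B8-H8 with a bond order of 0.81. The two bonds at N5 stand at C6-N5 with a bond order of 1.39 and B8-N5 with a bond order of 0.67. H8-C6 has made 8% of its change in bond order, and B8-H8 has made 15% of its change in bond order. The two forming and breaking bonds have made 11% of their change in bond order on average. The blind forecast that the transition state would be early holds: the transition state is early.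

The energies remain as the last question, and barriers are counted from the minimum at the reactant end of the path; unless something else is named they are given in electronic energy, in the gas phase, at ωB97M-V/def2-TZVP//B3LYP-D3(BJ)/def2-SVP. The whole step comes out with a -27.1 kcal/mol reaction energy in electronic energy between the minima at the two ends of the path at ωB97M-V/def2-TZVP//B3LYP-D3(BJ)/def2-SVP in the gas phase. The climb to the saddle point is a barrier of 19.7 kcal/mol in electronic energy above the minimum at the reactant end of the path at ωB97M-V/def2-TZVP//B3LYP-D3(BJ)/def2-SVP in the gas phase. The blind forecast of 23.0 kcal/mol for the barrier in electronic energy above the minimum at the reactant end of the path at ωB97M-V/def2-TZVP//B3LYP-D3(BJ)/def2-SVP in the gas phase was 3.3 kcal/mol too high.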